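What can be settled from the drawing alone, and what has to be asked of the calculation? The step as drawn is `C[Si-:4](C)[S@H+:8]CCC(F)(F)F>>C[SiH:4](C)[S:8]CCC(F)(F)F`. Si4 carries two methyl groups and a formal negative charge. Its neighbour S8 carries a formal positive charge, H8 and a chain of two methylene groups ending in a trifluoromethyl group. On the right, the former H8 stands on Si4, S8 keeps its chain, and both formal charges are gone. Si4-H8 forms and S8-H8 breaks. As drawn, from left to right, this step is a shift of a hydrogen from sulfur to silicon in the Lewis adduct of a silylene with a single thiol molecule, the second half of the insertion into the S-H bond, computed in the gas phase.

The drawing carries no energy, and that is where the questions begin. How high is the barrier to this shift of H8? How much does that number depend on the level at which it is evaluated? The origin of the structures has to be known as well: the saddle point and the minima on both sides were optimised at B3LYP-D3(BJ)/def2-SVP, and each other level here is a single point on those geometries. Unless something else is named, barriers are counted from the reactant at its lowest located minimum and given in electronic energy, in the gas phase, at B3LYP-D3(BJ)/def2-SVP.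

What does leaving the geometry's own level do to the barrier? Take the two other levels one after the other. In electronic energy in the gas phase, the change from B3LYP-D3(BJ)/def2-SVP to M06-2X/6-311+G(d,p)//B3LYP-D3(BJ)/def2-SVP raises the barrier, counted from the reactant at its lowest located minimum, by 2.0 kcal/mol. What does the remaining level do? In electronic energy in the gas phase, the change from B3LYP-D3(BJ)/def2-SVP to ωB97X-D/def2-SVP//B3LYP-D3(BJ)/def2-SVP raises the barrier, counted from the reactant at its lowest located minimum, by 1.1 kcal/mol.

A shift tells nothing until its starting point is known, so what are the barriers themselves? One set of structures, the saddle point and the minima on both sides as optimised at B3LYP-D3(BJ)/def2-SVP, gives a barrier in electronic energy above the reactant at its lowest located minimum in the gas phase of 10.6 kcal/mol at B3LYP-D3(BJ)/def2-SVP, 12.6 kcal/mol at M06-2X/6-311+G(d,p) and 11.7 kcal/mol at ωB97X-D/def2-SVP.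

The barrier describes the way to the saddle point, and the other end of the path is still open. Where does the product stand against the reactant, once H8 has reached Si4? The calculation gives a reaction energy of -52.5 kcal/mol between the reactant and the product, each at its lowest located minimum, in electronic energy at B3LYP-D3(BJ)/def2-SVP in the gas phase. Beside it stands a reaction energy of -54.0 kcal/mol between the reactant and the product, each at its lowest located minimum, in electronic energy at M06-2X/6-311+G(d,p)//B3LYP-D3(BJ)/def2-SVP in the gas phase. The remaining level brings a reaction energy of -56.7 kcal/mol between the reactant and the product, each at its lowest located minimum, in electronic energy at ωB97X-D/def2-SVP//B3LYP-D3(BJ)/def2-SVP in the gas phase.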